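What happens, bond by bond, when `COC(=O)O[C@@H]1C[C@@:1]2(C)[N:3]=[CH:2][C@@H:6]1[N:5]=[N:9]2` gives `COC(=O)O[C@H]1C=CN=C(C)C1` and dinitrogen, and how high is the barrier?

Start with the groups on the reacting atoms. C1 carries a methyl group and is bonded to N3, to N9 and to a ring methylene. C6 carries one hydrogen and is bonded to C2, to N5 and to the ring carbon that bears the methyl carbonate group. N3 and C2 are joined by a double bond, and so are N5 and N9. The methylene and the carbonate-bearing carbon are neighbours, and they form the bridge that stays in the ring of the product.

Two bonds break, C1-N9 and N5-C6. C1-N3 rises to a double bond, C6-C2 rises to a double bond, and C2-N3 drops to a single bond. N9-N5 becomes the triple bond of free dinitrogen.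

From these structures the forecaster reasoned that both carbon-nitrogen bonds must stretch before the new double bonds are established, and that a cyclic six-electron transition state would moderate the cost. The forecaster argued that the two breaking bonds are not equivalent. It reasoned that the methyl group on C1 and delocalisation developing toward N3 would assist C1-N9. C6 was thought to get less help from its neighbour with the carbonate oxygen. The forecaster expected C1-N9 to lengthen ahead of N5-C6. The forecaster judged that a strongly exothermic step with cyclic delocalisation in the transition state should place the saddle at a central position with both bonds partly stretched. It pictured a single transition state with no hidden intermediate on a path of one stage.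

Now follow the calculation from the reactant end of the path to the product end. Barriers are counted from the minimum at the reactant end of the path; unless something else is named they are given in electronic energy, in the gas phase, at B3LYP-D3(BJ)/def2-SVP, and bond orders are Wiberg bond orders in the IAO basis.

How high is the saddle? The calculation gives a barrier in electronic energy above the minimum at the reactant end of the path at B3LYP-D3(BJ)/def2-SVP in the gas phase that comes to 6.2 kcal/mol. Beside it stands a barrier in electronic energy above the minimum at the reactant end of the path at ωB97M-V/def2-TZVP//B3LYP-D3(BJ)/def2-SVP in the gas phase that comes to 9.6 kcal/mol. On the height of the climb, the blind forecast of 30.0 kcal/mol for the barrier in electronic energy above the minimum at the reactant end of the path at B3LYP-D3(BJ)/def2-SVP in the gas phase came out 23.8 kcal/mol too high.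

Where on the path does the saddle lie? The transition state lies at 25% of the stretch of the path in which the bonds change. The blind forecast that the transition state would be central does not hold: judged by how far the bond changes have come, the transition state is early.

Which of the two breaking carbon-nitrogen bonds moves first? Compare them at the saddle. At the transition state, N5-C6 and C1-N9 are about equally far along. Then compare the points on the path that mark each bond's progress: N5-C6 is half changed at 33% of the stretch of the path in which the bonds change, and C1-N9 is half changed at 34% of that stretch. As to the sequence of the two bonds, the blind forecast that C1-N9 would change before N5-C6 along the path does not hold: along the path N5-C6 and C1-N9 change together.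

What do the two breaking bonds look like beyond the saddle? At 51% of the stretch of the path in which the bonds change the electronic energy at B3LYP-D3(BJ)/def2-SVP in the gas phase is 2.4 kcal/mol below the minimum at the reactant end of the path, with C1-N9 at 2.04 Å (bond order 0.26), N5-C6 at 2.09 Å (0.26).

And what remains of them at the product end of the stretch? At 100% of that stretch the energy is -23.8 kcal/mol, with C1-N9 at 2.47 Å (bond order 0.05), N5-C6 at 2.56 Å (0.05).

On the shape of the path, the blind forecast that the path would run in one stage holds: along the path the bonds change in one stage.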